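`COc1cccc(/[C:3](C)=[S+:9]/[O-:4])c1.FC(F)(F)[C:7]#[CH:2]`

Exam question: how does this step run from its reactants to its product, and how high is the barrier it has to pass?

The reacting atoms form a ring of five atoms, C3, S9, O4, C7 and C2, and the reaction as drawn is `COc1cccc(/[C:3](C)=[S+:9]/[O-:4])c1.FC(F)(F)[C:7]#[CH:2]>>COc1cccc([C@:3]2(C)[S:9][O:4][C:7](C(F)(F)F)=[CH:2]2)c1`.

The step drawn here, read from left to right, is a 1,3-dipolar cycloaddition of a sulfine (a thiocarbonyl oxide) to an alkyne.

On the left, C3 carries a methyl group and a methoxyphenyl ring and is double-bonded to S9. S9 holds the formal positive charge, and O4, bound to S9, holds the formal negative charge. In the alkyne, C7 bears the trifluoromethyl group, C2 bears the hydrogen, and a triple bond joins the two. On the right, S9 stands between C3 and O4, and neither sulfur nor oxygen carries a formal charge any more. C3 is bound to C2 and O4 to C7, so the carbon with the trifluoromethyl group ends up on oxygen. Reading both sides of the drawing, two bonds form: C3-C2 and O4-C7. C3-S9 drops to a single bond, and C2-C7 drops to a double bond.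

That settles what must change, and it leaves open where the transition state lies, how high it stands and how the path runs between the two ends. Two conventions come in here. What follows is electronic energy at B3LYP-D3(BJ)/def2-SVP in the gas phase wherever nothing else is named, with each barrier counted from the complex of the two partners. The bond orders are of Wiberg's kind, in the IAO basis.

The atoms to watch are the pairs C3 and C2, and O4 and C7: at 4% of the stretch of the path in which the bonds change the electronic energy at B3LYP-D3(BJ)/def2-SVP in the gas phase is 8.7 kcal/mol above the complex of the two partners, with C3-C2 at 2.63 Å (bond order 0.06), O4-C7 at 2.45 Å (0.07).

Where does the transition state lie? The transition state lies at 40% of the stretch of the path in which the bonds change.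

Is that place early or late, going by the bond changes? Judged by how far the bond changes have come, the transition state is early.

How high does the transition state stand? The calculation gives a barrier in electronic energy above the complex of the two partners at B3LYP-D3(BJ)/def2-SVP in the gas phase that comes to 16.1 kcal/mol. Beside it stands a barrier in electronic energy above the complex of the two partners at ωB97M-V/def2-TZVP//B3LYP-D3(BJ)/def2-SVP in the gas phase that comes to 22.6 kcal/mol.

Where along the stretch does each new bond pass the midpoint of its change? C3-C2 reaches half of its change at 52% of the stretch of the path in which the bonds change. O4-C7 reaches half of its change at 55% of that stretch.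

How many stages does the path have? The path has a single stage.

The pairs C3 and C2, and O4 and C7, are the ones to read once more: at 96% of the stretch of the path in which the bonds change the electronic energy at B3LYP-D3(BJ)/def2-SVP in the gas phase is 33.4 kcal/mol below the complex of the two partners, with C3-C2 at 1.68 Å (bond order 0.92), O4-C7 at 1.43 Å (0.99).

The point at 96% of that stretch is not the path's end: its energy stands 21.4 kcal/mol above the minimum at the product end of the path. The step as a whole comes out with a reaction energy of -54.8 kcal/mol in electronic energy between the minima at the two ends of the path at B3LYP-D3(BJ)/def2-SVP in the gas phase. A basis as small as def2-SVP describes oxidised sulfur poorly. On the same geometries the more reliable ωB97M-V/def2-TZVP gives this step a reaction energy of -48.3 kcal/mol.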